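Groups at the reacting atoms, read straight off the drawing `[N-:5]=[N+:9]=[O:6].O=C(OCc1ccccc1)[CH:8]=[CH2:2]>>O=C(OCc1ccccc1)[C@H:8]1[N:5]=[N:9][O:6][CH2:2]1`: the benzyl ester group sits on C8 through its carbonyl carbon, beside one hydrogen, and C2 is a plain methylene end with two hydrogens.

As drawn, from left to right, this step is a 1,3-dipolar cycloaddition of nitrous oxide to an alkene.

The left side holds two separate molecules. Nitrous oxide is an open chain of three atoms, N5, N9 and O6, with N9 in the middle and N5 and O6 as the two ends. As drawn, N9 carries a formal plus charge, N5 carries a formal minus charge, O6 is neutral, and both bonds at N9 are drawn double. The other molecule is the alkene, with its double bond between C2 and C8.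

The right side holds one molecule. Two bonds are new there. O6-C2 forms, joining the oxygen end of the chain to the methylene end of the alkene. N5-C8 forms, joining the nitrogen end of the chain to the alkene carbon that bears the ester group. C2-C8 drops to a single bond, and O6-N9 drops to a single bond too. The new ring has five atoms, in the order C8, N5, N9, O6, C2. Neither formal charge remains in the product, and no atom is lost from either molecule. C8 is a stereocentre on the right side, drawn as one configuration, with the ester group as the ring's one substituent.

The level is B3LYP-D3(BJ)/def2-SVP in the gas phase, for geometries and harmonic frequencies too; each reaction energy is the difference between the separate, relaxed molecules of the two sides: what the product side has, less what the reactant side has; the class is one in which two molecules become one; 298.15 K, every species an ideal gas at 1 atm.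

This step's reaction energy: -3.7 kcal/mol in electronic energy, 10.6 kcal/mol in free energy; the correction is +14.3 kcal/mol.

+12.4 kcal/mol is the entropy term by itself: two freely moving molecules have become one, which trades translation and rotation for vibration; beside the entropy term stands +1.9 kcal/mol of zero-point energy and thermal enthalpy.

For the 22,021 computed steps of whatever class in which two molecules become one, the largest with 28 non-hydrogen atoms, the correction has a median of +18.1 kcal/mol, and four in five lie between +16.1 kcal/mol and +19.7 kcal/mol; for a step whose class is not counted, that gives: electronic reaction energy plus 18.1 kcal/mol, margin 2.0 kcal/mol. That count is mostly of cycloadditions, though, and a whole class of any kind can lie outside its margin, often at about 15 kcal/mol.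

+14.3 kcal/mol is the median correction of 152 counted steps of this one class; four in five of them lie from +13.6 kcal/mol to +15.3 kcal/mol; the step told here stands inside that range.

Knowing the class sharpens the estimate: add 14.3 kcal/mol to the electronic reaction energy of a further step to reach the one in free energy, margin 1.0 kcal/mol, as far as that range reaches from the median; it is the correction's spread that the margin measures: how accurate the reaction energy is at this level is another matter.

On this step the coarser rule gives 14.4 kcal/mol against 10.6 kcal/mol computed: 3.8 kcal/mol apart, outside the coarser rule's margin of 2.0 kcal/mol.

The class's rule on this step: -3.7 kcal/mol plus 14.3 kcal/mol gives 10.6 kcal/mol, which is the computed value to the tenth; here the class's rule comes nearer.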